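`Br[c:9]1[cH:2][cH:8]o[cH:1]1.C/[CH:4]=[CH:7]/C#N>>C[C@@H:4]1[C@H:1]2O[C@H:8]([CH:2]=[C:9]2Br)[C@H:7]1C#N`

`Br[c:9]1[cH:2][cH:8]o[cH:1]1.C/[CH:4]=[CH:7]/[N+](=O)[O-]>>C[C@@H:4]1[C@H:1]2O[C@H:8]([CH:2]=[C:9]2Br)[C@H:7]1[N+](=O)[O-]`

The two reactions drawn here belong to one class: read from left to right, each is a Diels-Alder reaction.

The single change between the two structures is the group on C7: a cyano group in the cyano member, a nitro group in the nitro member. The remaining atoms are drawn alike in both reactions. The diene in each is a bromofuran, a five-membered ring of C1, C9, C2, C8 and one oxygen, with the bromine on C9. The dienophile in each is an open-chain alkene with the double bond C7-C4, a methyl group on C4 and the varied group on C7, the two standing trans across that bond. Two bonds form, C8-C7 and C1-C4, and no bond breaks. C7-C4 drops to a single bond, as do C8-C2 and C9-C1, and C2-C9 rises to a double bond. The varied group therefore stands directly on a reacting atom, the alkene carbon that bonds to C8. Each product is a bridged bicycle: a six-membered carbon ring of C1, C4, C7, C8, C2 and C9, with the oxygen bridging C1 and C8, the bromine on the alkene carbon C9, and the methyl group on C4. In either member the transition state is exo, and its reacting atoms form a ring of six atoms.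

Both kinds of energy are computed on one set of geometries, optimised at B3LYP-D3(BJ)/def2-SVP, with the harmonic frequencies from there; for either member a barrier is the height above the separated molecules; the barriers are given at B3LYP-D3(BJ)/def2-SVP, in the gas phase, all of them; at 1.0 kcal/mol or less a gap counts as too close to call; the free energies are for 298.15 K, each molecule taken as an ideal gas at 1 atm; at the saddle point the two molecules move as one: of two molecules' translation and rotation only one molecule's is left, and the free energy counts that loss where the electronic energy does not.

In electronic energy one finds a barrier of 17.5 kcal/mol for the cyano member and of 15.3 kcal/mol for the nitro member, a gap of 2.2 kcal/mol with the nitro member as the lower.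

In free energy the barrier is 32.4 kcal/mol for the cyano member and 30.5 kcal/mol for the nitro member: the nitro member has the lower barrier, by 1.9 kcal/mol.

From electronic energy to free energy the cyano member's barrier moves by +14.9 kcal/mol and the nitro member's by +15.2 kcal/mol; the gap, the nitro member's barrier less the cyano member's, goes from -2.2 kcal/mol to -1.9 kcal/mol: a move of 0.3 kcal/mol.

Among 3,505 counted pairs that 3,749 reactions of the class form, a barrier's move has a median size of 15.0 kcal/mol, a gap's move one of 0.3 kcal/mol, and eight of ten gaps move by no more than 0.7 kcal/mol; where the gap is called in electronic energy, in 2,051 pairs, the order holds in free energy in 1,832, turns in 1 and is too close to call in 218; the count takes in this pair too.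

With a further pair of the class in view, the gap in electronic energy stands for the gap in free energy, give or take 0.7 kcal/mol in eight cases of ten; the barriers themselves move at least twice as far: 15.0 kcal/mol in the median against 0.3 kcal/mol; how true the harmonic treatment is lies outside these numbers.

This pair's gap moves by 0.3 kcal/mol, within the allowance of 0.7 kcal/mol; the nitro member has the lower barrier in electronic energy and in free energy alike: the order holds.

How often such an estimate holds was counted on some computed cases of the class; for further cases it may hold less often.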